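Which groups sit on the reacting atoms of `[CH:7]#[N+:2][CH2-:4].CN(c1ccccc1)[C:5]#[N:6]>>CN(c1ccccc1)[C:5]1=[N:6][CH2:4][N:2]=[CH:7]1`?

The step drawn here, read from left to right, is a 1,3-dipolar cycloaddition of a nitrile ylide to a cyano group.

The molecule `[CH:7]#[N+:2][CH2-:4]` is the nitrile ylide, a chain of three heavy atoms: C7, N2 and C4. C7 is a terminal carbon with one hydrogen, and a triple bond joins it to N2. N2 bears the formal positive charge. C4 is a methylene end with two hydrogens, and it bears the formal negative charge.

What does the partner bring? The molecule `CN([C:5]#[N:6])c1ccccc1` holds the cyano group, with C5 as its carbon and N6 as its terminal nitrogen. C5 carries an amino nitrogen, which has a methyl group and a phenyl group.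

Which bonds are new on the product side? Two bonds form. C7-C5 joins the hydrogen-bearing end of the ylide to the cyano carbon, and C4-N6 joins the methylene end to the cyano nitrogen.

Which bonds are gone? No bond breaks outright, and two triple bonds give way to double bonds. C5-N6, triple in the cyano group, drops to a double bond. The triple bond at C7 is a double bond on the product side as well.

What stands on the product side? The molecule `CN(C1=NCN=C1)c1ccccc1` is a single molecule with a five-membered ring of three carbons and two nitrogens, and the formal charges of the ylide are gone.

Energies, geometries and harmonic frequencies alike come from B3LYP-D3(BJ)/def2-SVP, gas phase; each reaction energy is the difference between the separate, relaxed molecules of the two sides: what the product side has, less what the reactant side has; in this class two molecules become one.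

A correction of +5.9 kcal/mol leads from this step's reaction energy of -68.6 kcal/mol in electronic energy to -62.7 kcal/mol with zero-point energy.

Every vibration keeps some energy even at absolute zero, its zero-point energy, and the correction is the change of that energy; where two molecules join, part of their translation and rotation turns into new vibrations, which add to the product side's zero-point energy.

Class aside, over 30,156 computed steps in which two molecules become one, none larger than 28 non-hydrogen atoms, the corrections centre on a median of +4.5 kcal/mol, with four in five between +3.4 kcal/mol and +5.6 kcal/mol; a step of an unknown class can go by the rule by the count of molecules: add 4.5 kcal/mol to its electronic reaction energy, with a margin of 1.1 kcal/mol. That count is mostly of cycloadditions, though, and a whole class of any kind can lie outside its margin.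

+5.3 kcal/mol is the median correction of 54 counted steps of this one class; four in five of them lie from +5.0 kcal/mol to +5.9 kcal/mol; the step told here stands at the upper end of that range.

With the class known, add 5.3 kcal/mol to a further step's electronic reaction energy to get the one with zero-point energy, with a margin of 0.6 kcal/mol (how far that range reaches from its median: at least four in five of the counted steps stay within that margin); what the margin covers is the correction's spread, not the error of a reaction energy.

The rule by the count of molecules, worked on this step, gives -64.1 kcal/mol where the calculation has -62.7 kcal/mol: 1.4 kcal/mol apart, outside that rule's margin of 1.1 kcal/mol.

Worked with the class's median, -68.6 kcal/mol plus 5.3 kcal/mol comes to -63.3 kcal/mol, which lies 0.6 kcal/mol from the computed -62.7 kcal/mol, inside the class's margin of 0.6 kcal/mol; here the class's rule comes nearer.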